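How high is the barrier when this ring gives up carbon monoxide, and how much does that number depend on the way it is computed? Let us read the groups around the reacting atoms off the reaction as drawn: `CCC(=O)[C:10]1=[C:3](C(=O)OC)[C:7](=[O:2])[C:9](=[O:6])[N:4]1C>>CCC(=O)/[C:10]([C:3](C(=O)OC)=[C:7]=[O:2])=[N:4]\C.[C-:9]#[O+:6]`. The step drawn here, read from left to right, is a loss of carbon monoxide from a pyrrole-2,3-dione to an imidoylketene.

Take the reactant piece by piece, starting with its skeleton. It is a five-membered ring built from N4, C9, C7, C3 and C10. N4 carries a methyl group and sits between C9 and C10. C9 is a carbonyl carbon bearing O6, and its link to N4 makes this part of the ring an amide. C7 is a second carbonyl carbon, bearing O2, and the C9-C7 bond joins the two carbonyl carbons directly. C3 carries the methyl ester group, and C10 carries the propanoyl group, attached through its carbonyl carbon. C3-C10 is the carbon-carbon double bond of the ring, and it links these two substituted ring atoms.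

Now the changes. C9 is held in the ring by two bonds, N4-C9 and C9-C7, and both of them break in this step. C9 leaves with O6 as carbon monoxide, drawn with a triple bond between the two atoms, a negative formal charge on C9 and a positive one on O6. The ring is gone, and an open chain remains. In that chain, N4-C10 rises to a double bond, with the methyl group still on N4 and the propanoyl group still on C10. C3-C10 drops to a single bond. C7-C3 rises to a double bond, so C7 is now the ketene carbon, bonded only to C3 and O2, and C3 keeps the ester group.

The geometries come from B3LYP-D3(BJ)/def2-SVP; the barriers, electronic energies in the gas phase, count from the reactant at its lowest located minimum. From M06-2X/def2-TZVP to ωB97M-V/def2-TZVP this step's barrier goes from 40.9 kcal/mol to 41.1 kcal/mol: by +0.2 kcal/mol. Eight of ten of the 176 steps of its class computed alike show a move between -0.3 kcal/mol and +0.5 kcal/mol, with a median of +0.1 kcal/mol: this step lies inside that span. The class's median move, +0.1 kcal/mol, is small: what counts on a next step of this class computed alike is the allowance: the barrier at M06-2X/def2-TZVP with the median added came within 0.4 kcal/mol of the barrier at ωB97M-V/def2-TZVP in eight of ten or more of these steps. For this step the sum is 41.0 kcal/mol and the barrier at ωB97M-V/def2-TZVP 41.1 kcal/mol: 0.1 kcal/mol apart, within the allowance; with nothing added the two barriers lie 0.2 kcal/mol apart; this step is itself among the 176 steps counted.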